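`CC(=O)OC[N+:2](=[CH2:7])[B-:4](F)(F)[CH2:1]/[CH:8]=[CH:6]/C`

How does the allyl group get from boron across to C7, and how high is the climb on the way?

Good question, and it is best taken slowly, starting at the reactant end of the path with the structures in front of us: `CC(=O)OC[N+:2](=[CH2:7])[B-:4](F)(F)[CH2:1]/[CH:8]=[CH:6]/C>>CC(=O)OC[N:2]([CH2:7][C@H:6](C)[CH:8]=[CH2:1])[B:4](F)F`. The step drawn here, read from left to right, is a transfer of the allyl group from boron to the imine carbon within the adduct of an allylborane with an imine, over a ring of six, giving an aminoborane.

Read the left side atom by atom. N2 carries the formal positive charge: it holds a double bond to C7, a single bond to B4, and the methylene that bears the acetate group. B4 carries the formal negative charge, with two fluorines, N2 and C1 attached to it. From C1 the chain runs on to C8, and C8 is double-bonded to C6, which bears a methyl group. Trace the atoms from C7 through N2, B4, C1 and C8 to C6: that is a chain of six, and C7 and C6 are the two ends that have to meet.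

Now the right side. C6-C7 forms and C1-B4 breaks. C6-C8 drops to a single bond, C8-C1 rises to a double bond, and N2-C7 drops to a single bond. B4 now holds its two fluorines and N2, and neither N2 nor B4 carries a formal charge. At the transition state the reacting atoms form a ring of six, in the calculation a boat.

Two conventions come in here. Unless something else is named, barriers are counted from the minimum at the reactant end of the path and given in electronic energy, in the gas phase, at B3LYP-D3(BJ)/def2-SVP. Alongside that, by bond order is meant the Wiberg bond order in the IAO basis, by charge the IAO charge.

Put your eye on the gap between C6 and C7 and on the link from C1 to B4: 2% of the way along the stretch of the path in which the bonds change, the electronic energy at B3LYP-D3(BJ)/def2-SVP in the gas phase lies 3.3 kcal/mol above the minimum at the reactant end of the path; C6-C7 measures 2.77 Å (bond order 0.06), C1-B4 measures 1.67 Å (0.82).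

Where along that stretch does the transition state come? The transition state is reached at 47% of the stretch of the path in which the bonds change.

How high is the climb to it? The climb comes out as a 9.4 kcal/mol barrier above the minimum at the reactant end of the path, in electronic energy at B3LYP-D3(BJ)/def2-SVP in the gas phase. Beside it stands a 13.2 kcal/mol barrier above the minimum at the reactant end of the path, in electronic energy at ωB97M-V/def2-TZVP//B3LYP-D3(BJ)/def2-SVP in the gas phase.

And how far have the two bonds changed at that point: is this transition state early, central or late? At the transition state the two forming and breaking bonds stand, on average, at 41% of their change in bond order; under 40% counts as early and over 60% as late, so it is central; the per cent of the stretch measures something else, the place on the way.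

Along the path the bonds change in one stage.

Turn once again to C6-C7 and C1-B4: 100% of the way along the stretch of the path in which the bonds change, the electronic energy at B3LYP-D3(BJ)/def2-SVP in the gas phase lies 16.6 kcal/mol below the minimum at the reactant end of the path; C6-C7 measures 1.59 Å (bond order 0.94), C1-B4 measures 2.59 Å (0.06).

The path goes on beyond the point at 100% of that stretch: the energy there is still 10.7 kcal/mol above the minimum at the product end of the path. For the whole step the calculation gives a -27.3 kcal/mol reaction energy between the minima at the two ends of the path, in electronic energy at B3LYP-D3(BJ)/def2-SVP in the gas phase.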